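`CC[CH2:10]/[C:5](OC)=[CH:8]\[CH:6]=[CH:7]/[CH:3]=[CH2:4]`

Let us start with what stands on the board. C10 carries an ethyl group and the hydrogen H10, and it is bonded to C5, which bears the methoxy group. At the other end of the chain, C4 is a methylene end bonded to C3, and C8, C6 and C7 link C5 to C3. Here is the step we want to think through: `CC[CH2:10]/[C:5](OC)=[CH:8]\[CH:6]=[CH:7]/[CH:3]=[CH2:4]>>CC\[CH:10]=[C:5](OC)/[CH:8]=[CH:6]\[CH:7]=[CH:3]/[CH3:4]`

The step drawn here, read from left to right, is a [1,7]-sigmatropic hydrogen shift.

Reading the two sides, we see that H10-C10 breaks and H10-C4 forms. Along the chain, C10-C5 rises to a double bond, C5-C8 drops to a single bond, C8-C6 rises to a double bond, C6-C7 drops to a single bond, C7-C3 rises to a double bond and C3-C4 drops to a single bond.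

How hard should this be? The forecaster reasoned that the methoxy group on C5 would stabilize the delocalized transition state. It thought the ethyl group on C10 would act as a mild donor too, and that a secondary carbon-hydrogen bond should be easier to loosen than a primary one. The forecaster concluded that both groups should lower the barrier. For the two ends of the step, one would expect a gain from turning the terminal methylene into a methyl group. The forecaster reasoned that the new double bond at C10 would be more heavily substituted, so the step should run downhill.

Now we need energies on the board. What follows is electronic energy at ωB97M-V/def2-TZVP on geometries from B3LYP-D3(BJ)/def2-SVP in the gas phase wherever nothing else is named, with each barrier counted from the reactant at its lowest located minimum. The calculation gives a barrier of 31.1 kcal/mol in electronic energy above the reactant at its lowest located minimum at ωB97M-V/def2-TZVP//B3LYP-D3(BJ)/def2-SVP in the gas phase. The blind forecast of 21.0 kcal/mol for the barrier in electronic energy above the reactant at its lowest located minimum at ωB97M-V/def2-TZVP//B3LYP-D3(BJ)/def2-SVP in the gas phase lies 10.1 kcal/mol under the calculated value.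

Let us now walk through the kinds of energy for this same saddle point. Zero-point energy is the vibrational energy that a molecule retains even in its lowest state. Counting it at both points, we write a barrier of 28.1 kcal/mol in electronic energy with zero-point energy above the reactant at its lowest located minimum at ωB97M-V/def2-TZVP//B3LYP-D3(BJ)/def2-SVP in the gas phase. Next on the board comes a barrier of 27.3 kcal/mol in enthalpy above the reactant at its lowest located minimum at ωB97M-V/def2-TZVP//B3LYP-D3(BJ)/def2-SVP in the gas phase. The harmonic treatment of free energy gives a barrier of 30.1 kcal/mol in free energy (harmonic, 1 atm) above the reactant at its lowest located minimum at ωB97M-V/def2-TZVP//B3LYP-D3(BJ)/def2-SVP in the gas phase. Treating the low modes after Grimme, we reach a barrier of 29.4 kcal/mol in free energy (low modes after Grimme, 1 atm) above the reactant at its lowest located minimum at ωB97M-V/def2-TZVP//B3LYP-D3(BJ)/def2-SVP in the gas phase. Changing the standard state, the harmonic treatment gives a barrier of 30.1 kcal/mol in free energy (harmonic, 1 M) above the reactant at its lowest located minimum at ωB97M-V/def2-TZVP//B3LYP-D3(BJ)/def2-SVP in the gas phase. The Grimme treatment at that same standard state gives a barrier of 29.4 kcal/mol in free energy (low modes after Grimme, 1 M) above the reactant at its lowest located minimum at ωB97M-V/def2-TZVP//B3LYP-D3(BJ)/def2-SVP in the gas phase.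

Where does the step lead? The path ends with a reaction energy of -0.6 kcal/mol in electronic energy between the minima at the two ends of the path at ωB97M-V/def2-TZVP//B3LYP-D3(BJ)/def2-SVP in the gas phase. The geometry level itself gives a reaction energy of 0.1 kcal/mol in electronic energy between the minima at the two ends of the path at B3LYP-D3(BJ)/def2-SVP in the gas phase. The calculation also holds a reaction energy of 4.3 kcal/mol in electronic energy between the separate, relaxed molecules of the two sides at ωB97M-V/def2-TZVP//B3LYP-D3(BJ)/def2-SVP in the gas phase. The blind forecast of -5.0 kcal/mol for the reaction energy in electronic energy between the separate, relaxed molecules of the two sides at ωB97M-V/def2-TZVP//B3LYP-D3(BJ)/def2-SVP in the gas phase lies 9.3 kcal/mol under the calculated value.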